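`CO[C:4](=[O:7])[N-:2][N+:5]#[C:8]c1ccccc1Cl`

On the drawing, a methoxycarbonyl group sits on N2 and an ortho-chlorophenyl ring sits on C8: `CO[C:4](=[O:7])[N-:2][N+:5]#[C:8]c1ccccc1Cl>>CO[c:4]1[o:7][c:8](-c2ccccc2Cl)[n:5][n:2]1`. As drawn, from left to right, this step is a ring closure of an N-acyl nitrile imine to a 1,3,4-oxadiazole. The ring closes through the carbonyl oxygen of the alkoxycarbonyl group on nitrogen, not through that group's alkoxy oxygen. The reactant `CO[C:4](=[O:7])[N-:2][N+:5]#[C:8]c1ccccc1Cl` is an open chain: C8 is triple-bonded to N5, N5 is bonded to N2, N2 is bonded to C4, and C4 is double-bonded to O7, with the methoxy oxygen as the third neighbour of C4. The chlorine sits on the aryl ring carbon next to the one bonded to C8. The formal charges are minus on N2 and plus on N5. The product `CO[c:4]1[n:2][n:5][c:8](-c2ccccc2Cl)[o:7]1` carries no formal charges and has a five-membered ring. The one new bond is C8-O7, and it forms between the two ends of the chain. C4-O7 drops to a single bond. N2-C4 rises to a double bond. C8-N5 drops from a triple to a double bond. C8 has two bonded neighbours in the reactant, N5 and the aryl carbon, and three in the product. O7 has one bonded neighbour in the reactant, C4, and two in the product, C4 and C8. Every structure stays as optimised in the gas phase; a solvent model changes the energy alone; every barrier here is an electronic energy at B3LYP-D3(BJ)/def2-SVP; barriers are heights above the reactant at its lowest located minimum. The barrier of this step is 9.9 kcal/mol in the gas phase, 13.0 kcal/mol in a conductor-like polarizable continuum model of acetonitrile, a shift of +3.1 kcal/mol with the change of medium. Among the steps counted for the class, 134 in all, a median shift of +1.5 kcal/mol is found, and a span of +0.6 kcal/mol to +1.9 kcal/mol for eight of ten; this step belongs to those counted and lies above that span. As for a further step of this class, to get the barrier in the conductor-like model of acetonitrile, add 1.5 kcal/mol to the one in the gas phase, plus or minus 0.9 kcal/mol (so far does the span reach from its median); the margin takes up the spread of the shift: how near a continuum model comes to a real solvent is another matter; at 0.9 kcal/mol the margin is over half of the median's 1.5 kcal/mol: the rule says which way the barrier shifts rather than how far. This step's barrier by the rule is 9.9 kcal/mol plus 1.5 kcal/mol, which is 11.4 kcal/mol; the calculation in the conductor-like model of acetonitrile gives 13.0 kcal/mol; the gap, 1.6 kcal/mol, lies outside the margin; had nothing been added, 3.1 kcal/mol would lie between the two.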